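`C[C:2]1(C)[S:7][CH:4]=[CH:6][CH:9]=[C:8]1c1ccc(Cl)cc1`

Two methyl groups sit on C2 and a para-chlorophenyl group sits on its neighbour C8 in the reaction as drawn, `C[C:2]1(C)[S:7][CH:4]=[CH:6][CH:9]=[C:8]1c1ccc(Cl)cc1>>C[C:2](C)=[C:8](c1ccc(Cl)cc1)/[CH:9]=[CH:6]\[CH:4]=[S:7]`. The step drawn here, read from left to right, is a six-electron ring opening of a 2H-thiopyran, in which the bond from sulfur to the saturated ring carbon breaks, to an open-chain thiocarbonyl compound with a cis middle double bond. The reactant `C[C:2]1(C)[S:7][CH:4]=[CH:6][CH:9]=[C:8]1c1ccc(Cl)cc1` is a six-membered ring of one sulfur and five carbon atoms, and it holds two carbon-carbon double bonds. Those two are C6-C4 and C8-C9. S7 carries two single bonds, one to C2 and one to C4. C2 bears the two methyl groups, S7 and C8, and has no hydrogen. C8 bears the aryl group, is joined to C2 and C9, and has no hydrogen. C4, C6 and C9 each carry one hydrogen. The product `C[C:2](C)=[C:8](/[CH:9]=[CH:6]\[CH:4]=[S:7])c1ccc(Cl)cc1` is an open chain, and its backbone runs through S7, C4, C6, C9, C8 and C2 in that order. S7-C2 breaks, and in the product S7 is bonded to C4 alone. S7-C4 rises to a double bond, and this is the thiocarbonyl group at one end of the chain. C2-C8 rises to a double bond at the other end of the chain, an alkene with two methyl groups on C2 and with the aryl group and C9 on C8. C9-C6 rises to a double bond. C8-C9 drops to a single bond, as does C6-C4, and these two single bonds separate the three double bonds of the chain. Each reaction energy is taken between the reactant and the product, each at its lowest located minimum; all energies are electronic energies in the gas phase; the two levels differ in how the energy is computed, not in the structures: the geometries are those of B3LYP-D3(BJ)/def2-SVP. From B3LYP-D3(BJ)/def2-SVP to ωB97M-V/def2-TZVP this step's reaction energy goes from 15.7 kcal/mol to 19.2 kcal/mol; that is a shift of +3.5 kcal/mol. Among the 290 steps counted for this class, shifts run from +3.8 kcal/mol to +7.0 kcal/mol in eight cases of ten, with a median of +5.6 kcal/mol; this step is among those counted and lies under that span. For a further step of this class, the reaction energy at ωB97M-V/def2-TZVP is estimated as the one at B3LYP-D3(BJ)/def2-SVP plus 5.6 kcal/mol; 1.8 kcal/mol is the margin, as far as that span reaches from the median; it is the shift's spread that the margin measures: how near either level comes to the true value is another matter. Applied to this step, the rule turns 15.7 kcal/mol into 21.3 kcal/mol (plus 5.6 kcal/mol); the calculation at ωB97M-V/def2-TZVP has 19.2 kcal/mol; the two values lie 2.1 kcal/mol apart, outside the margin.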